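In `FC(F)(F)Oc1cn[c:4]([N:5]=[N+:7]=[N-:6])[n:1]c1>>FC(F)(F)Oc1cn[c:4]2[n:5][n:7][n:6][n:1]2c1` the bond to be made is N1-N6, and the drawing has no bond to be broken. As drawn, from left to right, this step is an azide-tetrazole ring closure. The reactant is a pyrimidine: a six-membered ring of four carbons and two nitrogens, in which C4 stands between N1 and the other ring nitrogen. C4 carries an azide group, a chain of three nitrogens attached through N5, with N7 in the middle and N6 at the free end. The drawing places a formal positive charge on N7 and a formal negative charge on N6. The ring carbon para to C4 bears a trifluoromethoxy group, attached through its oxygen. N1 has two bonded neighbours in the reactant, and N6 is its partner in the new bond. The product is a neutral fused bicycle with no formal charges. Its new five-membered ring consists of C4, N5, N7, N6 and N1, four nitrogens and one carbon, and it shares C4 and N1 with the six-membered ring. N1 has three bonded neighbours in the product and belongs to both rings. C4-N5, a single bond in the reactant, gains double-bond character in the product. Reaction energies are differences between the reactant and the product, each at its lowest located minimum; electronic energies in the gas phase are used throughout; the geometries come from B3LYP-D3(BJ)/def2-SVP and stay the same at both levels. At M06-2X/def2-TZVP this step's reaction energy is 5.2 kcal/mol; at ωB97M-V/def2-TZVP it is 3.1 kcal/mol: a shift of -2.1 kcal/mol. Over 401 counted steps of this class, the median shift is -2.4 kcal/mol, with eight of ten between -2.9 kcal/mol and -2.2 kcal/mol; among those counted, this step lies over that span. With a further step of this class in hand, the estimate of the reaction energy at ωB97M-V/def2-TZVP is the value at M06-2X/def2-TZVP less 2.4 kcal/mol, allowing 0.5 kcal/mol, as far as that span reaches from the median; the margin is on the shift between the two levels alone, not on how accurate either level is. This step by the rule: 5.2 kcal/mol less 2.4 kcal/mol comes to 2.8 kcal/mol, where ωB97M-V/def2-TZVP gives 3.1 kcal/mol; 0.3 kcal/mol apart, inside the margin; a step beyond the span's end nearer the median can still lie inside the margin, which is the span's longer side.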